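`COC(=O)[C@:7]12C[C@@H]([Se]C)[C@H:3]([CH:8]=[CH:4]1)[O:9][C:1]2=O`

A: In the bicyclic reactant, C7 carries the methyl ester group and is joined to the carbonyl carbon C1. O9 links C1 to C3, and the carbon next to C3 bears the methylseleno group. C3 is attached to C8, C7 is attached to C4, and C8 and C4 share a double bond. The step as drawn is `COC(=O)[C@:7]12C[C@@H]([Se]C)[C@H:3]([CH:8]=[CH:4]1)[O:9][C:1]2=O>>COC(=O)[C:7]1=[CH:4][CH:8]=[CH:3][C@H]([Se]C)C1.O=[C:1]=[O:9]`.

A: As drawn, from left to right, this step is a retro-Diels-Alder loss of carbon dioxide from the bicyclic adduct of a 2-pyrone and an alkene.

B: Which bonds go?

A: C7-C1 and C3-O9 break, and C1 leaves with O9 as carbon dioxide. C7-C4, C8-C3 and C1-O9 rise to double bonds, and C4-C8 drops to a single bond.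

B: What would one expect from the structures alone?

A: The forecaster reasoned that both bonds would break through a single transition state. It argued that the polar C3-O9 bond would run ahead, with the neighbouring alkene delocalising the positive character at C3. It expected C7-C1 to follow, with the ester group on C7 taking up the electrons left there. The forecaster judged that losing carbon dioxide would be strongly downhill, so the transition state should not lie late. It expected that transition state in the middle, with both bonds partly broken. It also thought that breaking two sigma bonds at once would be costly even with polar assistance.

B: Then to the calculation. What are the terms?

A: Unless something else is named, an energy here is an electronic energy at B3LYP-D3(BJ)/def2-SVP in the gas phase, and a barrier is counted from the minimum at the reactant end of the path. For the bonds, by bond order is meant the Wiberg bond order in the IAO basis, by charge the IAO charge.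

B: Where does the transition state lie?

A: The transition state lies at 51% of the stretch of the path in which the bonds change. For C7-C1 and C3-O9, 51% into the stretch of the path in which the bonds change, the electronic energy at B3LYP-D3(BJ)/def2-SVP in the gas phase stands at 28.7 kcal/mol above the minimum at the reactant end of the path; C7-C1 is 1.83 Å long (bond order 0.55), C3-O9 is 2.13 Å long (0.29).

B: Do those two bonds change together or one after the other?

A: The blind forecast that C3-O9 would change before C7-C1 along the path holds: along the path C7-C1 lags behind C3-O9. C3-O9 reaches half of its change at 39% of the stretch of the path in which the bonds change, and C7-C1 reaches half of its change at 58% of that stretch. The blind forecast that the path would run in one stage holds: along the path the bonds change in one stage.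

B: And by the bond orders, how far along is the transition state?

A: The blind forecast that the transition state would be central holds: the two breaking bonds have made 54% of their change in bond order at the transition state, on average: by that measure (under 40% early, over 60% late) it is central; where it lies on the way, in per cent of the stretch, is another measure.

B: How high is the climb?

A: The climb comes out as a barrier of 36.2 kcal/mol in electronic energy above the minimum at the reactant end of the path at ωB97M-V/def2-TZVP//B3LYP-D3(BJ)/def2-SVP in the gas phase. On the path itself stands a barrier of 28.7 kcal/mol in electronic energy above the minimum at the reactant end of the path at B3LYP-D3(BJ)/def2-SVP in the gas phase. The blind forecast of 32.0 kcal/mol for the barrier in electronic energy above the minimum at the reactant end of the path at B3LYP-D3(BJ)/def2-SVP in the gas phase came out 3.3 kcal/mol too high.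

B: What do C7-C1 and C3-O9 look like further along?

A: For those two bonds, 97% into the stretch of the path in which the bonds change, the electronic energy at B3LYP-D3(BJ)/def2-SVP in the gas phase stands at 7.1 kcal/mol above the minimum at the reactant end of the path; C7-C1 is 2.38 Å long (bond order 0.08), C3-O9 is 2.42 Å long (0.03). At 97% of that stretch the path is not yet at its end: the energy there lies 27.0 kcal/mol above the minimum at the product end of the path. The step has a reaction energy of -19.9 kcal/mol in electronic energy between the minima at the two ends of the path at B3LYP-D3(BJ)/def2-SVP in the gas phase.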